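Exam question: what happens, bond by bond, in the step `CC(=O)/[CH:8]=[N+:3](\C)[CH2-:1].COC[N:5]=[CH2:7]>>COC[N:5]1[CH2:1][N:3](C)[C@@H:8](C(C)=O)[CH2:7]1`? Where on the way to the product does its saddle point lie, and how high does it stand?

As drawn, from left to right, this step is a 1,3-dipolar cycloaddition of an azomethine ylide to an imine. Partner A is `[CH2-:1]/[N+:3](C)=[CH:8]/C(C)=O`, which bears C1, N3 and C8, and partner B is `[CH2:7]=[N:5]COC`, which bears N5 and C7. Two bonds form, C8-C7 and C1-N5. C7-N5 and C8-N3 each drop to a single bond. The product is a five-membered ring. C8 carries an acetyl group, N3 a methyl group and N5 a methoxymethyl group; C1 and C7 are methylene ends.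

The bond orders are of Wiberg's kind, in the IAO basis and the charges are IAO charges, at B3LYP-D3(BJ)/def2-SVP. Does one of the new bonds run ahead at the saddle point?

The optimised structure is exo and has the acetyl carbonyl group s-cis to the C8-N3 bond, with lengths of 2.23 Å for C8-C7 and 2.23 Å for C1-N5 at the transition state. At the product end the new bonds reach a C8-C7 distance of 1.55 Å at the product end of the path and a C1-N5 distance of 1.49 Å. Back at the saddle point, the bond order of C8-C7 at the transition state, 0.36, is larger than that of C1-N5, 0.30. C8-C7 stands at 35% of its change in bond order at the transition state, and C1-N5 stands at 30% of its change in bond order. At the transition state, C8-C7 and C1-N5 are about equally far along. On the partners' own bonds the calculation has a C7-N5 bond order of 1.55 at the transition state and a C1-N3 bond order of 1.44. On average the two forming bonds stand at 32% of their change in bond order, and the saddle point is early. As for the path, along the path the bonds change in one stage. The motion that carries the structure over the saddle point appears as a single imaginary frequency of 323i cm-1.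

Energies come next: the level is ωB97M-V/def2-TZVP//B3LYP-D3(BJ)/def2-SVP in the gas phase, the energies are given in electronic energy and a barrier is counted from the complex of the two partners, unless something else is named. Which partner gives electrons? The gap from the HOMO of partner A to the LUMO of partner B at B3LYP-D3(BJ)/def2-SVP, 5.0 eV, is smaller than the gap from the HOMO of partner B to the LUMO of partner A at B3LYP-D3(BJ)/def2-SVP, 5.6 eV, and at the saddle point partner A has given up 0.17 e of charge at the transition state.

What does it cost to bend each partner into shape? The electronic distortion energy of partner A at B3LYP-D3(BJ)/def2-SVP in the gas phase, 10.7 kcal/mol, and that of partner B, 9.7 kcal/mol, are about the same. Against that stands an electronic interaction energy of -22.2 kcal/mol between the two distorted partners at the transition state at B3LYP-D3(BJ)/def2-SVP in the gas phase.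

How high is the saddle point, then? The calculation gives a barrier that comes to 6.7 kcal/mol above the complex of the two partners, in electronic energy at ωB97M-V/def2-TZVP//B3LYP-D3(BJ)/def2-SVP in the gas phase. The step ends at a reaction energy that comes to -43.5 kcal/mol between the minima at the two ends of the path, in electronic energy at ωB97M-V/def2-TZVP//B3LYP-D3(BJ)/def2-SVP in the gas phase.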